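The reaction as drawn for the cyclopropyl member is `C1CC1[N+:7](=[CH2:6])[O-:8].Fc1ccccc1[C:4]#[CH:3]>>Fc1ccccc1[C:4]1=[CH:3][CH2:6][N:7](C2CC2)[O:8]1`. N7 carries the cyclopropyl group, and C6 is the methylene end of the nitrone, with O8 at the other end. On the alkyne `[CH:3]#[C:4]c1ccccc1F`, C3 is the terminal carbon with its hydrogen, and C4 carries the fluorophenyl ring. The one change is on N7: the phenyl member starts from `[CH2:6]=[N+:7]([O-:8])c1ccccc1`, with a phenyl group on that atom. N7 forms no new bond itself, so the varied group sits next to C6 and O8, the atoms of the nitrone that do. C6-C3 and O8-C4 form, and a ring of five atoms closes.

What should the group on N7 do to the barrier? The forecaster reasoned that the phenyl group would conjugate with the carbon-nitrogen double bond of the nitrone. It reasoned that this conjugation would be partly sacrificed on the way to the transition state, and that this loss would raise the barrier of the phenyl member. The cyclopropyl group was thought to be a compact donor that would need no planarity at nitrogen. The forecaster argued that a less conjugated and more electron-rich nitrone should react with a lower barrier. The forecaster expected the cyclopropyl member to have the lower barrier, and it guessed a size for the gap.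

Unless something else is named, barriers are counted from the separated molecules and given in electronic energy, in the gas phase, at ωB97M-V/def2-TZVP//B3LYP-D3(BJ)/def2-SVP. The blind forecast that the cyclopropyl member would have the lower barrier does not hold: the barrier in electronic energy above the separated molecules at ωB97M-V/def2-TZVP//B3LYP-D3(BJ)/def2-SVP in the gas phase for the phenyl member, 9.4 kcal/mol, is lower than that for the cyclopropyl member, 13.1 kcal/mol. On the size of the gap, the blind forecast of 2.5 kcal/mol for the gap by which the cyclopropyl member would lie below the other, both barriers taken in electronic energy above the separated molecules at ωB97M-V/def2-TZVP//B3LYP-D3(BJ)/def2-SVP in the gas phase, came out 6.2 kcal/mol too large. Put as one difference in the calculation, the barrier in electronic energy above the separated molecules at ωB97M-V/def2-TZVP//B3LYP-D3(BJ)/def2-SVP in the gas phase of the cyclopropyl member lies 3.7 kcal/mol above that of the phenyl member. For comparison, the barrier in electronic energy above the separated molecules at B3LYP-D3(BJ)/def2-SVP in the gas phase for the cyclopropyl member, 6.1 kcal/mol, is higher than that for the phenyl member, 2.6 kcal/mol.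

What differs at the two transition states? Here the charges are IAO charges and the bond orders are of Wiberg's kind, in the IAO basis, at B3LYP-D3(BJ)/def2-SVP. The group on N7 stands next to C6. The bond to ask about now is C6-C3, the new bond at that atom. C6-C3 at the transition state of the phenyl member, 2.13 Å, is longer than that bond at the transition state of the cyclopropyl member, 2.06 Å.

The other new bond is O8-C4, at the oxygen end of the nitrone. Beside it stand the charges on C6, O8, C3 and C4. The two members are about the same in the O8-C4 distance, the charge on C6, the charge on O8, the charge on C3 and the charge on C4, all at the transition state.

How evenly do the two new bonds come along within each member? At the transition state of the phenyl member, O8-C4 is less advanced than C6-C3. Turning to the cyclopropyl group on N7, at the transition state of the cyclopropyl member, O8-C4 is less advanced than C6-C3. As for the place of the saddle point along the path, the transition state is early in both members.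

Where does each step end? Both products hold the new ring of five atoms, with N7 still bearing its group. The reaction energy in electronic energy between the separate, relaxed molecules of the two sides at ωB97M-V/def2-TZVP//B3LYP-D3(BJ)/def2-SVP in the gas phase for the cyclopropyl member, -53.1 kcal/mol, is higher than that for the phenyl member, -54.9 kcal/mol.

Does the C6-C3 distance at the transition state go along with the barrier?

In this pair the lower barrier in electronic energy above the separated molecules at ωB97M-V/def2-TZVP//B3LYP-D3(BJ)/def2-SVP in the gas phase goes with the longer C6-C3 distance at the transition state.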